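What barrier, what lengths for the breaking bonds and what kind of transition state belong to the step `O=[c:4]1[o:7][c:6](-c2ccccc2Cl)[n:5][n:8]1C1CC1>>O=[C:4]=[O:7].Clc1ccccc1[C:6]#[N+:5][N-:8]C1CC1`?

The forecaster pictured carbon dioxide leaving the five-membered ring and a high-energy, charge-separated dipole staying behind. As drawn, from left to right, this step is a loss of carbon dioxide from a 1,3,4-oxadiazol-2(3H)-one to a nitrile imine.

Read off the drawing, the ring of the reactant holds five atoms: C4, O7, C6, N5 and N8. C4 bears the exocyclic oxygen, C6 bears the ortho-chlorophenyl group, and N8 bears the cyclopropyl group. Two ring bonds break, C6-O7 and N8-C4. C4 leaves with O7 and the exocyclic oxygen as carbon dioxide, so C4-O7 rises to a double bond. The other product keeps the chain of C6, N5 and N8, with C6-N5 drawn as a triple bond, a formal positive charge on N5 and a formal negative charge on N8. The aryl group stays on C6 and the cyclopropyl group stays on N8.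

The forecaster reasoned that the reactant was delocalized across its ring and that the dipole was costly to make. From this it concluded that the step would be clearly uphill. The aryl and cyclopropyl groups should each help to carry the dipole, but neither should alter that uphill character. The forecaster judged C6-O7 the weaker of the two breaking bonds. Its cleavage would free C6 for the triple bond to N5, so it should stretch much further. N8-C4 should lag and keep part of its bonding. Since the step would be uphill, the saddle point should look like the products, with both bonds extended. The forecaster judged it late.

Now the energies. Unless the sentence names something else, read every energy as electronic energy with zero-point energy at ωB97M-V/def2-TZVP on geometries from B3LYP-D3(BJ)/def2-SVP in the gas phase and every barrier as measured from the reactant at its lowest located minimum. Between the two sides of the step, the calculation places a reaction energy that comes to 45.2 kcal/mol in electronic energy with zero-point energy between the separate, relaxed molecules of the two sides at ωB97M-V/def2-TZVP//B3LYP-D3(BJ)/def2-SVP in the gas phase. For the saddle point itself, the computed result is a barrier of 55.1 kcal/mol in electronic energy with zero-point energy above the reactant at its lowest located minimum at ωB97M-V/def2-TZVP//B3LYP-D3(BJ)/def2-SVP in the gas phase. The blind forecast of 36.0 kcal/mol for the barrier in electronic energy with zero-point energy above the reactant at its lowest located minimum at ωB97M-V/def2-TZVP//B3LYP-D3(BJ)/def2-SVP in the gas phase came out 19.1 kcal/mol too low.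

Next comes the geometry, beginning with the carbon-oxygen ring bond. The path takes it from a C6-O7 distance of 1.37 Å at the reactant end of the path to a C6-O7 distance of 2.45 Å at the transition state. The forecast of 2.10 Å for C6-O7 came out 0.35 Å too short.

The nitrogen-carbon ring bond is the other one to read. Its path runs from an N8-C4 distance of 1.37 Å at the reactant end of the path to an N8-C4 distance of 1.66 Å at the transition state. The forecast of 1.85 Å for N8-C4 came out 0.19 Å too long.

How far have the bonds come at the saddle point? By bond order is meant the Wiberg bond order in the IAO basis, by charge the IAO charge, at B3LYP-D3(BJ)/def2-SVP. The optimised structure has a single imaginary frequency of 230i cm-1. C6-O7 makes up 73% of the stretching of the two breaking bonds in the imaginary mode. The two breaking bonds stand at C6-O7 with a bond order of 0.13 at the transition state and N8-C4 with a bond order of 0.62. The bonds inside the two fragments show C6-N5 with a bond order of 2.18, C4-O7 with a bond order of 1.57 and N5-N8 with a bond order of 1.28. Among the charges, the path sets O7 with a charge of -0.31 e at the reactant end of the path beside O7 with a charge of -0.53 e at the transition state. C6-O7 stands at 88% of its change in bond order, and N8-C4 stands at 47% of its change in bond order. On average the two breaking bonds stand at 67% of their change in bond order. The blind forecast that the transition state would be late holds: this is a late transition state.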